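`CC(C)(C)[CH2:7][C:6](=O)[CH:4]=[N+:8]=[N-:1]>>CC(C)(C)[CH2:7][CH:4]=[C:6]=O.[N:8]#[N:1]`

`O=[C:6]([CH:4]=[N+:8]=[N-:1])[CH2:7]C1OCCO1>>[N:1]#[N:8].O=[C:6]=[CH:4][CH2:7]C1OCCO1`

The pair shown is made of two reactions of a single class: from left to right as drawn, a Wolff rearrangement each time.

The single change between the two structures is the group on C7: tert-butyl in the tert-butyl member, 1,3-dioxolan-2-yl in the 1,3-dioxolan-2-yl member. The second of these groups is a five-membered ring with two oxygen atoms, attached through the carbon that lies between them. On the left-hand side of each reaction stands one molecule, a diazo ketone, in which the carbonyl carbon C6 is bonded to C7 and to C4, and C4 carries the diazo unit of N8 and N1. On the right-hand side stand two molecules: a ketene, with C6 doubly bonded to oxygen and to C4, and dinitrogen, made up of N8 and N1. In both reactions, C7-C4 is a new bond on the right-hand side, while C7-C6 and C4-N8 are gone. C6-C4 rises to a double bond, and N8-N1 is drawn double on the left-hand side and triple on the right-hand side. The changed group stands on C7 on both sides, directly on an atom whose bonds change. Its attachment carbon lies two bonds from C6 on the left-hand side and two bonds from C4 on the right-hand side.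

One definition serves both members: right-hand side less left-hand side, taken between the separate, relaxed molecules of the two sides; reactants and products keep their gas-phase structures, and the solvent model is applied to these in a single-point calculation; reaction energies are ranked with their signs, the more negative being the lower, and not ranked at 1.0 kcal/mol or less apart; the reaction energies compared are electronic ones, from the single level B3LYP-D3(BJ)/def2-SVP. For the reaction energy in the gas phase the calculation returns -22.1 kcal/mol for the tert-butyl member and -23.7 kcal/mol for the 1,3-dioxolan-2-yl member; the 1,3-dioxolan-2-yl member's reaction energy is the lower of the two, by 1.6 kcal/mol. Taken in a conductor-like polarizable continuum model of acetonitrile, the reaction energy is -19.2 kcal/mol in the tert-butyl member's case and -20.9 kcal/mol in the 1,3-dioxolan-2-yl member's; the 1,3-dioxolan-2-yl member's reaction energy is the lower of the two, by 1.7 kcal/mol. The 1,3-dioxolan-2-yl member's reaction energy less the tert-butyl member's equals the energy of an exchange on paper, in which the 1,3-dioxolan-2-yl member's reaction runs forwards and the tert-butyl member's backwards. As the medium changes, the tert-butyl member's reaction energy shifts by +2.9 kcal/mol, the 1,3-dioxolan-2-yl member's by +2.8 kcal/mol; the difference reads -1.6 kcal/mol in the gas phase and -1.7 kcal/mol in the conductor-like model of acetonitrile and so changes by 0.1 kcal/mol. The count for this class covers 135 pairs built from 108 reactions: the median sizes are 2.5 kcal/mol for the shift of a reaction energy and 0.6 kcal/mol for the change of a difference; in eight pairs out of ten the change stays at 1.0 kcal/mol or less; a lower member can be named in the gas phase in 63 pairs: in the conductor-like model of acetonitrile the same member is lower in 50, the other in none, and the call is too close in 13; this pair is part of that count. Looking ahead to the next pair of this class, estimate the difference in the conductor-like model of acetonitrile by the one in the gas phase; eight times out of ten the two lie within 1.0 kcal/mol; in 50 of the 63 ranked pairs the lower member stays the same; one reaction energy alone shifts by 2.5 kcal/mol in the median, at least double the 0.6 kcal/mol of a difference; the 1.0 kcal/mol reflects how the differences scatter, not how accurate the continuum model is. For this pair the rule is off by 0.1 kcal/mol, a miss within the 1.0 kcal/mol that covers eight pairs in ten; in the gas phase as in the conductor-like model of acetonitrile, the lower reaction energy belongs to the 1,3-dioxolan-2-yl member.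

How often such an estimate holds was counted on some computed cases of the class; for further cases it may hold less often.

B3LYP-D3(BJ)/def2-SVP puts the gas-phase reaction energies too high: on the same geometries ωB97M-V/def2-TZVP gives -33.5 kcal/mol for the tert-butyl member and -35.3 kcal/mol for the 1,3-dioxolan-2-yl member.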